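`C1C[C:8](=[O+:6][O-:2])C1.CC1([SH:5])CC1`

Two bonds to make, C8-S5 and O2-H5, and one to break, S5-H5: that is what we read off `C1C[C:8](=[O+:6][O-:2])C1.CC1([SH:5])CC1>>CC1([S:5][C:8]2([O:6][OH:2])CCC2)CC1`. As drawn, from left to right, this step is an addition of the S-H bond of a single thiol molecule across a carbonyl oxide, computed in the gas phase. Partner A is `[O-:2][O+:6]=[C:8]1CCC1`, which bears O2, O6 and C8, and partner B is `CC1([SH:5])CC1`, which bears H5 and S5.

Let us go over the atoms at the reacting sites. In partner A, C8 belongs to a four-membered carbon ring and carries a double bond to O6. O6 bears the formal plus charge, and O2, at the end of the chain, bears the formal minus charge. In partner B, S5 is attached to a carbon of a three-membered ring, and that same carbon also carries a methyl group. H5 is attached to S5. In the product, C8 is bonded to both S5 and O6, C8-O6 drops to a single bond, and O2 carries the former H5.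

So we have some questions for the board. Is there an intermediate on the way, or one saddle point? What do the three bonds look like at that saddle point? Does the hydrogen leave sulfur while it arrives at O2, or does one of these events run ahead of the other?

Start with the shape of the path: the path has a single stage. Its saddle point has a single imaginary frequency of 242i cm-1. The optimised structure there has C8-S5 at 2.69 Å and O2-H5 at 1.57 Å and S5-H5 at 1.45 Å at the transition state. For the two new bonds we compare C8-S5 at 1.84 Å at the product end of the path and O2-H5 at 0.98 Å. For the breaking bond, the comparison is S5-H5 at 1.37 Å at the reactant end of the path.

Lengths alone leave open how far each bond has come, so we turn to bond orders, and by bond order is meant the Wiberg bond order in the IAO basis, by charge the IAO charge, at B3LYP-D3(BJ)/def2-SVP. What about the hydrogen in transit? Along the path O2-H5 and S5-H5 change together, and O2-H5 and S5-H5 are about equally far along at the transition state. How do the two bonds being made stand against each other? Here the bond order of C8-S5 at the transition state, 0.22, and that of O2-H5, 0.21, are about the same. And the whole set of three? On average the three forming and breaking bonds stand at 20% of their change in bond order at the transition state, and this is an early transition state.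

Now we can move on to energies. The setting, unless another is named: electronic energy with zero-point energy, ωB97M-V/def2-TZVP//B3LYP-D3(BJ)/def2-SVP, the gas phase, with a barrier measured from the complex of the two partners. What does it cost, in electronic energy, to bend each partner into its saddle-point shape? In this case the electronic distortion energy of partner A at B3LYP-D3(BJ)/def2-SVP in the gas phase, 5.9 kcal/mol, is larger than that of partner B, 3.4 kcal/mol. Against that cost stands an electronic interaction energy of -20.5 kcal/mol between the two distorted partners at the transition state at B3LYP-D3(BJ)/def2-SVP in the gas phase.

How high is the climb from the complex? The calculation gives a barrier that comes to 3.4 kcal/mol above the complex of the two partners, in electronic energy with zero-point energy at ωB97M-V/def2-TZVP//B3LYP-D3(BJ)/def2-SVP in the gas phase. And where does the step end? We arrive at a reaction energy of -36.8 kcal/mol between the minima at the two ends of the path, in electronic energy with zero-point energy at ωB97M-V/def2-TZVP//B3LYP-D3(BJ)/def2-SVP in the gas phase.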